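`CO[C@:3]1(c2ccncc2)[CH:7]=[CH:2][C:8]1=O`

The bonds C8-C3, C2-C8, C7-C3 and C2-C7 are the ones to settle in `CO[C@:3]1(c2ccncc2)[CH:7]=[CH:2][C:8]1=O>>CO/[C:3](c1ccncc1)=[CH:7]\[CH:2]=[C:8]=O`: which of them are made, and which are broken? The step drawn here, read from left to right, is an electrocyclic ring opening of a cyclobutenone to a vinylketene.

What is the reactant? Its four-membered ring is built from C3, C7, C2 and C8. C8 is the carbonyl carbon. C7 and C2 share the ring's double bond, and each bears one hydrogen. C3 is the saturated ring atom, bonded to both C7 and C8.

What sits at C3? Beyond its two ring bonds it carries a methoxy group, through oxygen, and a pyridine ring, through the carbon opposite the ring nitrogen. C3 is drawn as a stereocentre with a defined configuration.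

Which bond is lost? C8-C3 breaks, and this opens the ring between the carbonyl carbon and the atom with the two substituents. No new bond joins atoms that were apart in the reactant, and no atom gains a new neighbour.

What becomes of the remaining ring bonds? C7-C3 rises to a double bond. C2-C7 drops to a single bond. C2-C8 rises to a double bond.

What is new in the product? It is the open chain `CO/[C:3](=[CH:7]\[CH:2]=[C:8]=O)c1ccncc1`, which ends in a ketene: C8 now bears two double bonds, one to C2 and one to its oxygen. C3 keeps its methoxy group and pyridine ring on the new double bond to C7, and the drawing sets the methoxy oxygen and C2 on the same side of C7-C3.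

Both barriers are electronic energies in the gas phase, counted from the minimum at the reactant end of the path, on geometries from B3LYP-D3(BJ)/def2-SVP. This step's barrier reads 26.0 kcal/mol at B3LYP-D3(BJ)/def2-SVP and 25.3 kcal/mol at B3LYP-D3(BJ)/def2-TZVP, a move by -0.7 kcal/mol. For that change the class's median is -1.4 kcal/mol over 95 steps computed alike; eight of ten lie between -1.9 kcal/mol and -1.1 kcal/mol; this step lies over the upper end of that span. In eight of ten or more of these steps the class's median, added to the barrier at B3LYP-D3(BJ)/def2-SVP, gave the barrier at B3LYP-D3(BJ)/def2-TZVP to within 0.5 kcal/mol: on a next step of the class computed alike allow for that much. This step's own sum, 24.6 kcal/mol, misses its barrier at B3LYP-D3(BJ)/def2-TZVP by 0.7 kcal/mol: more than the allowance; taken as it is, the barrier at B3LYP-D3(BJ)/def2-SVP misses that at B3LYP-D3(BJ)/def2-TZVP by 0.7 kcal/mol; this step is one of the 95 steps counted.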